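In `C[C@:7]1(F)[CH:3]=[CH:2][C:8]1=O>>C/[C:7](F)=[CH:3]\[CH:2]=[C:8]=O`, the carbon C7 carries a methyl group and a fluorine atom and is bonded to C3 and to the carbonyl carbon C8, while C2 and C3 each carry one hydrogen. On the left, a ring of four carbon atoms holds a carbonyl group and one carbon-carbon double bond. On the right, that ring is gone and an open chain stands in its place. The drawing asks for one bond to break, C8-C7. C2-C3 drops to a single bond, while C8-C2 and C3-C7 each rise to a double bond.

The step drawn here, read from left to right, is an electrocyclic ring opening of a cyclobutenone to a vinylketene.

What the drawing leaves open is the height of the saddle point between these two minima. How high is the barrier of this step? And once one height has been named, how far does the number move from one kind of energy to the next?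

The setting, unless another is named: electronic energy, ωB97M-V/def2-TZVP//B3LYP-D3(BJ)/def2-SVP, the gas phase, with a barrier measured from the reactant at its lowest located minimum. On that footing, the opening of the ring has a barrier of 28.6 kcal/mol at ωB97M-V/def2-TZVP//B3LYP-D3(BJ)/def2-SVP in the gas phase, in electronic energy, above the reactant at its lowest located minimum. This is the bare figure, the bottom rung of a ladder of corrections.

Zero-point energy is the energy of vibration that a molecule retains even in its lowest vibrational state. With this term included, the calculation arrives at a barrier of 27.1 kcal/mol at ωB97M-V/def2-TZVP//B3LYP-D3(BJ)/def2-SVP in the gas phase, in electronic energy with zero-point energy, above the reactant at its lowest located minimum. Beside this number, the barrier, counted from the reactant at its lowest located minimum, falls by 1.5 kcal/mol when electronic energy with zero-point energy takes the place of electronic energy at B3LYP-D3(BJ)/def2-SVP in the gas phase.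

Enthalpy is the next rung, and there the step shows a barrier of 27.1 kcal/mol at ωB97M-V/def2-TZVP//B3LYP-D3(BJ)/def2-SVP in the gas phase, in enthalpy, above the reactant at its lowest located minimum. Free energy follows, where the opening has a barrier of 27.0 kcal/mol at ωB97M-V/def2-TZVP//B3LYP-D3(BJ)/def2-SVP in the gas phase, in free energy (harmonic, 1 atm), above the reactant at its lowest located minimum. The treatment of the low modes is the next choice on the ladder, and with it the step has a barrier of 27.0 kcal/mol at ωB97M-V/def2-TZVP//B3LYP-D3(BJ)/def2-SVP in the gas phase, in free energy (low modes after Grimme, 1 atm), above the reactant at its lowest located minimum. Beside these figures, the barrier, counted from the reactant at its lowest located minimum, falls by 1.6 kcal/mol when free energy (low modes after Grimme, 1 atm) takes the place of electronic energy at B3LYP-D3(BJ)/def2-SVP in the gas phase.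

The standard state is the final choice. In the harmonic treatment, the new standard state brings a barrier of 27.0 kcal/mol at ωB97M-V/def2-TZVP//B3LYP-D3(BJ)/def2-SVP in the gas phase, in free energy (harmonic, 1 M), above the reactant at its lowest located minimum. With the low modes treated as before, it brings a barrier of 27.0 kcal/mol at ωB97M-V/def2-TZVP//B3LYP-D3(BJ)/def2-SVP in the gas phase, in free energy (low modes after Grimme, 1 M), above the reactant at its lowest located minimum.

There remains the question of where the step leads. The opening has a -2.4 kcal/mol reaction energy at ωB97M-V/def2-TZVP//B3LYP-D3(BJ)/def2-SVP in the gas phase, in electronic energy, between the minima at the two ends of the path. The step shows a -6.4 kcal/mol reaction energy at B3LYP-D3(BJ)/def2-SVP in the gas phase, in electronic energy, between the minima at the two ends of the path.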